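Drawn out, the step reads `[CH4:5].O[C@H]1O[C-:6]1[NH+:3]=[CH2:2]>>OC1O[CH:6]1[NH:3][CH2:2][CH3:5]`. The steps of one class all share one pattern of changing bonds between the same elements; in this step a carbon-carbon bond forms, a carbon-hydrogen bond forms, a carbon-hydrogen bond breaks and a carbon-nitrogen double bond becomes a single bond; the members are steps that start from two molecules, taken from a public data set and computed anew. In the steps of one class the same bonds change and the same ones share an atom; the members have at most 9 non-hydrogen atoms.

C5-H5 breaks, C2-C5 forms, C6-H5 forms and C2-N3 drops to a single bond. One partner is methane, `[CH4:5]`, plain carbon and hydrogen with no other group; C5 is its carbon and H5 is one of its four hydrogens. The other partner, `[CH2:2]=[NH+:3][C-:6]1O[C@@H]1O`, is drawn with two formal charges and no net charge. Its core is a three-membered ring of two carbons and one oxygen. One ring carbon carries a hydroxyl group and a hydrogen. The other ring carbon is C6, which bears the formal negative charge, has no hydrogen and carries N3 as its substituent. N3 bears one hydrogen and the formal positive charge, and a double bond joins it to C2, a methylene end with two hydrogens. C6 and C2 are the two carbons flanking N3, one on each side. The product, `[CH3:5][CH2:2][NH:3][CH:6]1OC1O`, is neutral: C6 now bears the former H5, and N3, an amine nitrogen with one hydrogen, carries an ethyl group built from C2 and C5.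

Barriers from the separated molecules, in electronic energy, in the gas phase, on geometries optimised at B3LYP-D3(BJ)/def2-SVP. This step's barrier reads 22.7 kcal/mol at B3LYP-D3(BJ)/def2-SVP and 24.3 kcal/mol at ωB97M-V/def2-TZVP, a move by +1.6 kcal/mol. Eight of ten of the 54 steps of its class computed alike show a move between +0.2 kcal/mol and +5.4 kcal/mol, with a median of +3.3 kcal/mol: this step lies inside that span. For a next step of this class computed alike: add the class's median to the barrier at B3LYP-D3(BJ)/def2-SVP and allow for 3.1 kcal/mol: in eight of ten or more of these steps the sum lay that near the barrier at ωB97M-V/def2-TZVP. With nothing added this step's barriers at B3LYP-D3(BJ)/def2-SVP and at ωB97M-V/def2-TZVP lie 1.6 kcal/mol apart; the class's median added gives a sum of 26.0 kcal/mol, 1.7 kcal/mol away: within the allowance; on this step the median added makes the miss larger, not smaller. The 54 steps counted include this step.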